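As drawn, `C1[NH:3][C@H:4]1[C@H]1CO1` consists of two three-membered rings joined by a single bond: an aziridine and an epoxide. The aziridine holds the nitrogen N3, the carbon C4 and one methylene group. N3 bears one hydrogen, and C4 bears the hydrogen H4 as well as the epoxide carbon. In the product `C1[NH2+:3][C-:4]1[C@H]1CO1` the nitrogen has two hydrogens and a formal positive charge, while C4 has none and a formal negative charge. The labelled reaction is `C1O[C@H]1[C@H:4]1C[NH:3]1>>C1O[C@H]1[C-:4]1C[NH2+:3]1`. Two bonds change: C4-H4 breaks and N3-H4 forms. N3 and C4 are bonded to each other throughout, so the reacting atoms close a ring of three at the transition state.

What would one expect from these structures alone? The forecaster reasoned that a hydrogen moving between two directly bonded atoms would have to pass through a tight three-centred arrangement. It reasoned that the separated charges of the product would find no support from a surrounding medium, so the product should lie high and the barrier should be costly. The forecaster concluded that the transition state would be drawn toward the product side and would be late. It thought that the bond from carbon to hydrogen would have to stretch before the nitrogen could take hold of the hydrogen, so that the breaking would come before the forming. The forecaster expected no intermediate and a path in one continuous stage.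

Two conventions are needed for what comes next. On energies, unless something else is named, an energy here is an electronic energy at B3LYP-D3(BJ)/def2-SVP in the gas phase, and a barrier is counted from the minimum at the reactant end of the path. On bonding, bond orders are Wiberg bond orders in the IAO basis.

The place to look near the reactant end is the position of H4 relative to its two partners, and the calculation gives that 6% into the stretch of the path in which the bonds change, the electronic energy at B3LYP-D3(BJ)/def2-SVP in the gas phase stands at 43.9 kcal/mol above the minimum at the reactant end of the path; N3-H4 is 1.62 Å long (bond order 0.07), C4-H4 is 1.12 Å long (0.85). The next thing to look at is the top of the path, whose position along the bond changes is the matter in question. For this the calculation gives that the transition state lies at 51% of the stretch of the path in which the bonds change. On that position, the blind forecast that the transition state would be late does not hold: judged by how far the bond changes have come, the transition state is central.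

The height of the path at its top is the next question. The calculation gives a 64.7 kcal/mol barrier in electronic energy above the minimum at the reactant end of the path at B3LYP-D3(BJ)/def2-SVP in the gas phase. A single-point energy on the same geometries gives a 64.3 kcal/mol barrier in electronic energy above the minimum at the reactant end of the path at ωB97M-V/def2-TZVP//B3LYP-D3(BJ)/def2-SVP in the gas phase. On the height, the blind forecast of 60.0 kcal/mol for the barrier in electronic energy above the minimum at the reactant end of the path at B3LYP-D3(BJ)/def2-SVP in the gas phase came out 4.7 kcal/mol too low.

Beyond the top, attention returns to H4 and the distances to nitrogen and carbon on the product side, where the calculation gives that 79% into the stretch of the path in which the bonds change, the electronic energy at B3LYP-D3(BJ)/def2-SVP in the gas phase stands at 60.8 kcal/mol above the minimum at the reactant end of the path; N3-H4 is 1.04 Å long (bond order 0.76), C4-H4 is 1.65 Å long (0.12).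

Two questions remain about how the bond changes are distributed along the path. The calculation gives that C4-H4 reaches half of its change at 45% of the stretch of the path in which the bonds change, and that N3-H4 reaches half of its change at 47% of that stretch. On the sequence, the blind forecast that C4-H4 would change before N3-H4 along the path stays open: the calculation does not settle it. On the number of stages, the forecast that the path would run in one stage holds: the path runs in one stage.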